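Both structures, `C=[CH:4][CH2:9][C:1](=[O:8])[N:7](C)C` and `C=[CH:4][CH2:9][C:1](=[O:8])[N:7](C)O`, share one skeleton: the carbonyl carbon C1 carries O8, the methylene C9 and the nitrogen N7, and C9 is joined to the alkene carbon C4. N7 has one methyl group in both. Its second group is the one change: methyl in the methyl member, hydroxy in the hydroxy member.

The step for the methyl member is `C=[CH:4][CH2:9][C:1](=[O:8])[N:7](C)C>>[O:8]=[C:1]=[CH2:9].C=[CH:4][N:7](C)C`, and the hydroxy member runs the same way with its own group on N7. So N7-C4 forms, C9-C4 breaks and N7-C1 breaks, while C9-C1 rises to a double bond. Four of the five labelled atoms form a ring at the transition state. The varied group sits directly on N7, an atom with one bond forming and one breaking.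

The forecaster reasoned that the electronegative oxygen on N7 would pull density out of the nitrogen and make it a poorer donor to the carbonyl. The forecaster expected N7-C1 to be loosened in the reactant and to break at lower cost. The oxygen lone pairs should also raise the energy of the nitrogen lone pair and make N7 a more willing nucleophile toward C4. The hydroxy hydrogen might lean toward O8 and offer a little extra stabilisation in the transition state. For the methyl member it expected a firmer N7-C1 bond and a reactant sitting deeper. The forecaster concluded that the hydroxy member would have the lower barrier, and it guessed a size for the gap.

For the energies, the level is ωB97M-V/def2-TZVP//B3LYP-D3(BJ)/def2-SVP in the gas phase and the energies are given in electronic energy, unless something else is named; a barrier is counted from the minimum at the reactant end of the path. The blind forecast that the hydroxy member would have the lower barrier holds: the barrier in electronic energy above the minimum at the reactant end of the path at ωB97M-V/def2-TZVP//B3LYP-D3(BJ)/def2-SVP in the gas phase for the methyl member, 87.3 kcal/mol, is higher than that for the hydroxy member, 85.7 kcal/mol. On the size of the gap, the blind forecast of 3.0 kcal/mol for the gap by which the hydroxy member would lie below the other, both barriers taken in electronic energy above the minimum at the reactant end of the path at ωB97M-V/def2-TZVP//B3LYP-D3(BJ)/def2-SVP in the gas phase, came out 1.4 kcal/mol too large, which counts as a hit. From one member to the other, the barrier in electronic energy above the minimum at the reactant end of the path at ωB97M-V/def2-TZVP//B3LYP-D3(BJ)/def2-SVP in the gas phase of the hydroxy member lies 1.6 kcal/mol below that of the methyl member.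

Now each transition state, starting at the atom that carries the change: N7-C1 and N7-C4, then C9-C4. For what comes next, the bond orders are of Wiberg's kind, in the IAO basis, at B3LYP-D3(BJ)/def2-SVP. The two members are about the same in the N7-C4 distance, the C9-C4 distance, the N7-C1 distance, the mean share of their change in bond order that the three forming and breaking bonds have made and the synchronicity, all at the transition state. As for the position on the path, the transition state is central in both members. The end of the step comes next: the reaction energy in electronic energy between the minima at the two ends of the path at ωB97M-V/def2-TZVP//B3LYP-D3(BJ)/def2-SVP in the gas phase for the methyl member, 32.1 kcal/mol, is higher than that for the hydroxy member, 30.2 kcal/mol.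

Does the effect hang on the level? For the geometry's own level, the methyl member has an 86.6 kcal/mol barrier in electronic energy above the minimum at the reactant end of the path at B3LYP-D3(BJ)/def2-SVP in the gas phase for the methyl member. The hydroxy member has an 85.1 kcal/mol barrier in electronic energy above the minimum at the reactant end of the path at B3LYP-D3(BJ)/def2-SVP in the gas phase for the hydroxy member.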